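How high is the barrier in `CCC(C)[OH:9].O=[NH:5]>>CCC(C)[O:9][N:5]=O.[H][H]`, and what do the bonds do on the way?

Let us begin with what the drawing shows. O9 sits on a carbon that also carries a methyl group and an ethyl group, and O9 bears H9. N5 bears H5 and is double-bonded to an oxygen. Across the arrow, O9 is bonded to N5, the double bond from N5 to its oxygen remains, and H9 and H5 appear as dihydrogen. So the bonds O9-H9 and N5-H5 break, and the bonds H9-H5 and O9-N5 form. Two bonds break and two form in this step, and at the transition state the reacting atoms form a ring of four atoms.

Before any numbers, consider what a forecaster reasoned from these structures. The forecaster thought a protic H9 and a weakly hydridic H5 would pair poorly. It expected the ring of four atoms to be costly. It thought the new O9-N5 bond would offer compensation only late. The forecaster reasoned that O9-H9 would have to stretch considerably before H9-H5 could appear. The transition state should sit roughly midway through the bond changes. It expected H9-H5 to be complete before O9-N5 tightened, and that second phase would make the path run in two stages.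

Now to the calculation, with two conventions. Unless something else is named, an energy here is an electronic energy at B3LYP-D3(BJ)/def2-SVP in the gas phase, and a barrier is counted from the complex of the two partners. By bond order is meant the Wiberg bond order in the IAO basis, by charge the IAO charge.

Look at H9 and H5 in the ring: at 26% of the stretch of the path in which the bonds change the electronic energy at B3LYP-D3(BJ)/def2-SVP in the gas phase is 52.2 kcal/mol above the complex of the two partners, with H9-H5 at 1.05 Å (bond order 0.34), O9-N5 at 2.03 Å (0.39), N5-H5 at 1.73 Å (0.39), O9-H9 at 1.21 Å (0.48).

Where does the transition state lie? The transition state lies at 31% of the stretch of the path in which the bonds change. As for position, the blind forecast that the transition state would be central holds: judged by how far the bond changes have come, the transition state is central.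

How high is that point? This step has, in the calculation, a barrier in electronic energy above the complex of the two partners at B3LYP-D3(BJ)/def2-SVP in the gas phase that comes to 54.5 kcal/mol. Beside it stands a barrier in electronic energy above the complex of the two partners at ωB97M-V/def2-TZVP//B3LYP-D3(BJ)/def2-SVP in the gas phase that comes to 66.0 kcal/mol. On the height, the blind forecast of 58.0 kcal/mol for the barrier in electronic energy above the complex of the two partners at B3LYP-D3(BJ)/def2-SVP in the gas phase came out 3.5 kcal/mol too high.

Do the bonds change together or one after the other? O9-H9 is half changed at 27% of the stretch of the path in which the bonds change, and H9-H5 is half changed at 30% of that stretch. The blind forecast that O9-H9 would change before H9-H5 along the path stays open: the calculation does not settle it. For the shape of the path, the forecast that the path would run in two stages does not hold: the path runs in one stage.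

Now turn to O9 and N5: at 100% of the stretch of the path in which the bonds change the electronic energy at B3LYP-D3(BJ)/def2-SVP in the gas phase is 19.7 kcal/mol above the complex of the two partners, with H9-H5 at 0.76 Å (bond order 0.98), O9-N5 at 1.60 Å (0.89), N5-H5 at 2.80 Å (0.00), O9-H9 at 2.34 Å (0.01).

At 100% of that stretch the path is not yet at its end: the energy there lies 6.6 kcal/mol above the minimum at the product end of the path. The calculation gives a reaction energy in electronic energy between the minima at the two ends of the path at B3LYP-D3(BJ)/def2-SVP in the gas phase that comes to 13.1 kcal/mol.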